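Student: What does it take for this step to go? `O(C[CH:1]=[CH2:4])c1[c:6]nc(-c2ccc(cc2)[C@H]2[C@@]([C@@H]2c2ccccc2)(C(NO)=O)F)nc1>>c1cc(ccc1[C@@H]1[C@@H](c2ccccc2)[C@]1(C(NO)=O)F)-c1n[c:6]2c(OC[C@H:1]2[CH2:4])cn1`

Tutor: How close must C6 come to C1, and what does that closure cost? Let us read the structures. In the reactant, C6 is a ring carbon bearing the unpaired electron. It stands in a six-membered aromatic ring with two nitrogens, between a ring nitrogen and the ring carbon that carries the allyloxy group. The oxygen of that group is joined through a methylene group to C1, and C1 is double-bonded to the terminal carbon C4.

In kind, the step is a closure of a five-membered ring by an aryl radical onto an allyl group.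

The new ring is made up of C6, C1, the methylene carbon, the oxygen and the ring carbon beside C6. One new bond, C1-C6, forms. C4-C1 becomes single, and in the product the unpaired electron stands on C4, a methylene end outside the new ring. C1 now carries the ring bond and C4, and a new stereocentre appears there.

So two lengths are open. How far apart are C1 and C6 at the saddle? And how long is C4-C1 there, beside its length on either side? The allyl double bond appears as C4-C1 at 1.32 Å at the reactant end. Next come C1-C6 at 2.22 Å at the transition state and C4-C1 at 1.35 Å at the saddle. Beside these stand C1-C6 at 1.52 Å at the end of the path and C4-C1 at 1.48 Å at the product end.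

How high is the climb, then, and where does the step finish? For the energies, the scale is gas-phase free energy (1 atm, 298 K, low modes after Grimme), from the minimum at the start of the path. The neural network potential OrbMol v2 provided both energies and geometries. The closure has a barrier of 7.2 kcal/mol. The step comes out with a -24.5 kcal/mol reaction energy, between the two end minima. The barrier belongs to one starting conformer. The potential was fitted to ωB97M-V with def2-TZVPD.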